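Which bonds change in the step `C=CC[N+:3](=[CH2:9])[O-:2].N#C[C:8]#[C:1]C#N>>C=CC[N:3]1[CH2:9][C:8](C#N)=[C:1](C#N)[O:2]1`, and how is its reaction energy corrected, first from the count of molecules and then from the class of the step? The ring of atoms in which the bonds change has five members: O2, N3 and C9 come from `C=CC[N+:3](=[CH2:9])[O-:2]`, and C8 and C1 come from `N#C[C:8]#[C:1]C#N`. The step drawn here, read from left to right, is a 1,3-dipolar cycloaddition of a nitrone to an alkyne. In the nitrone, N3 carries the formal positive charge and a double bond to C9, a methylene end with two hydrogens, while O2, bonded to N3, carries the formal negative charge. An allyl group is the third substituent on N3. The alkyne is dicyanoacetylene: C8 and C1 are joined by a triple bond, and each of them bears one cyano group. The product `C=CC[N:3]1[CH2:9][C:8](C#N)=[C:1](C#N)[O:2]1` is one neutral molecule with a ring of one oxygen, one nitrogen and three carbons, and the formal charges of N3 and O2 are gone. Two bonds are new on the product side: C9-C8 forms between the methylene end and one alkyne carbon, and O2-C1 forms between the oxygen and the other alkyne carbon. No bond is lost from the drawing. C9-N3 drops to a single bond, and C8-C1 drops to a double bond. Each reaction energy is the difference between the separate, relaxed molecules of the two sides: what the product side has, less what the reactant side has; the class is one in which two molecules become one; the geometries, the harmonic frequencies and the energies all come from one level, B3LYP-D3(BJ)/def2-SVP in the gas phase. The correction of this step is +3.3 kcal/mol: its reaction energy is -49.4 kcal/mol in electronic energy and -46.1 kcal/mol with zero-point energy. Every vibration keeps some energy even at absolute zero, its zero-point energy; one molecule made from two has more vibrations than the two had together. Over 22,029 computed steps of every class in which two molecules become one (up to 28 non-hydrogen atoms), the median of the corrections is +4.5 kcal/mol and four in five fall between +3.4 kcal/mol and +5.6 kcal/mol; for a similar step of a class not counted here: add 4.5 kcal/mol to its electronic reaction energy; margin 1.1 kcal/mol. That count is mostly of cycloadditions, though, and a whole class of any kind can lie outside its margin. +3.9 kcal/mol is the median correction of 424 counted steps of this one class; four in five of them lie from +3.3 kcal/mol to +4.3 kcal/mol; this step's own correction lies at the lower end of that range. The class's rule gives a further step's reaction energy with zero-point energy as its electronic reaction energy plus 3.9 kcal/mol, give or take 0.6 kcal/mol (how far that range reaches from its median); such a margin covers the correction alone and says nothing of how accurate either reaction energy is. On this step the coarser rule gives -44.9 kcal/mol against -46.1 kcal/mol computed: 1.2 kcal/mol apart, outside the coarser rule's margin of 1.1 kcal/mol. By the class's median, -49.4 kcal/mol plus 3.9 kcal/mol, the estimate for this step is -45.5 kcal/mol: a gap of 0.6 kcal/mol to the computed -46.1 kcal/mol, inside the class's margin of 0.6 kcal/mol; the nearer estimate is the class's.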